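In `c1c(c(ccc1/C=C/[c:3]1ccc([c:4]([O:1][C:7](C)([CH:2]=[CH2:5])C)[cH:9]1)/C=C/c1ccc(OC)cc1)OC)C(F)(F)F>>[C:3]1(=CC=C([C:4](=[O:1])[C@H:9]1[CH2:5][CH:2]=[C:7](C)C)/C=C/c1ccc(OC)cc1)/C=C/c1ccc(c(c1)C(F)(F)F)OC`, O1 joins the ring carbon C4 to C7, and C7 carries two methyl groups and a vinyl group made of C2 and C5. C9 is the ring carbon next to C4. It bears one hydrogen, and its other ring neighbour, C3, bears a styryl group. That styryl group ends in an aryl ring with methoxy and trifluoromethyl groups. The other ring neighbour of C4 bears a second styryl group, which ends in a methoxyphenyl ring.

Which bonds change as drawn? C5-C9 forms and C7-O1 breaks. O1-C4 and C2-C7 rise to double bonds, while C5-C2, C4-C9 and C9-C3 drop to single bonds. Read left to right, the step is the Claisen rearrangement of an allyl aryl ether.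

What might the structures alone suggest? The forecaster reasoned that losing the ring's aromatic character should make the step demanding. The forecaster thought that the two methyl groups on C7 should weaken C7-O1 and stabilise allyl-cation-like character at C7. It expected a more dissociative transition state and a lowered barrier. The forecaster expected C7-O1 to be well stretched there. It reasoned that dissociative character should delay bonding at C9 and leave C5-C9 long too.

How long are the two bonds at the saddle point? The computed structure shows C5-C9 of length 2.19 Å and C7-O1 at 2.13 Å at the saddle point. Beside these stand C7-O1 at 1.46 Å at the reactant end of the path and C5-C9 at 1.57 Å at the product end of the path. The blind guess of 2.40 Å for C5-C9 at the saddle is 0.21 Å longer than the calculated value. On the bond to oxygen, the guess of 2.40 Å for C7-O1 is 0.27 Å longer than the calculated value.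

How far has each bond changed there? GFN2-xTB supplied the bond orders, of Wiberg's kind. The computation shows a bond order of 0.33 for C5-C9 at the saddle and a bond order of 0.26 for C7-O1. Within the ring there are a bond order of 1.20 for C4-C9 and a bond order of 1.23 for C9-C3. Beyond the ring come a bond order of 1.45 for O1-C4, a bond order of 1.40 for C2-C7 and a bond order of 1.49 for C5-C2.

Now the height of the step: barriers start from the path's first minimum, in gas-phase electronic energy, except where stated. The neural network potential OrbMol v2 supplied energies and structures. The climb comes out as a barrier of 31.6 kcal/mol. The blind forecast of 31.0 kcal/mol for the barrier lies 0.6 kcal/mol under the calculated value. The path was followed from a single initial conformer.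

Where does the step finish? The two sides are separated by a reaction energy of 4.7 kcal/mol, from the first minimum to the last. The potential aims to copy ωB97M-V/def2-TZVPD. To match DFT on similar steps, the energy of the saddle point was lowered by three tenths of a kcal/mol.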